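The reactant `C/[CH:3]=[C:8](\C)C[NH:5][CH:1]=O` is a formamide whose nitrogen N5 carries one hydrogen, the formyl carbon C1 and a methylene group. That methylene group leads to the alkene carbon C8, which also bears a methyl group. The other alkene carbon, C3, carries a hydrogen and a second methyl group. In the product `C[CH:3]([CH:1]=O)[C:8]1(C)C[NH:5]1` the nitrogen sits in a three-membered ring made of N5, C8 and the methylene carbon, and the formyl group stands on C3. Written with labels, the step is `C/[CH:3]=[C:8](\C)C[NH:5][CH:1]=O>>C[CH:3]([CH:1]=O)[C:8]1(C)C[NH:5]1`. Two bonds form, C1-C3 and N5-C8. One bond breaks, N5-C1. The alkene bond C8-C3 drops to a single bond. At the transition state the reacting atoms C1, C3, C8 and N5 make up a ring of four atoms.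

What would one expect from the structures alone? The forecaster reasoned that the stabilisation of the amide group must be given up, that the alkene is consumed, and that a small ring has to be built. It thought that only one ordinary carbon-carbon single bond is offered in return. The barrier should therefore be high, although the forecaster judged that the cyclic, intramolecular arrangement would keep the cost within bounds. The product was expected to lie above the reactant, so the transition state should be late. On the sequence, the forecaster argued that an acyl transfer should go by addition and then elimination. C3 would then bind C1 before N5 releases it, since the forecaster pictured a tetrahedral carbonyl carbon as the better arrangement in between. The forecaster concluded that such a sequence would give the path two stages through its one saddle point.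

Two conventions are needed for the path itself. For the energies, barriers are counted from the minimum at the reactant end of the path; unless something else is named they are given in electronic energy, in the gas phase, at B3LYP-D3(BJ)/def2-SVP. For the bonds, bond orders are Wiberg bond orders in the IAO basis.

The place to look at the start is the pair of open contacts across the ring of four atoms, set against the amide bond: at 24% of the stretch of the path in which the bonds change the electronic energy at B3LYP-D3(BJ)/def2-SVP in the gas phase is 32.6 kcal/mol above the minimum at the reactant end of the path, with C1-C3 at 2.54 Å (bond order 0.04), N5-C8 at 2.32 Å (0.02), N5-C1 at 1.44 Å (1.00).

Where does the saddle point stand on this stretch? In the calculation the transition state lies at 65% of the stretch of the path in which the bonds change. There the climb comes out as a barrier of 71.7 kcal/mol in electronic energy above the minimum at the reactant end of the path at B3LYP-D3(BJ)/def2-SVP in the gas phase. A single-point energy on the same geometry yields a barrier of 69.8 kcal/mol in electronic energy above the minimum at the reactant end of the path at ωB97M-V/def2-TZVP//B3LYP-D3(BJ)/def2-SVP in the gas phase. As to the height, the blind forecast of 44.0 kcal/mol for the barrier in electronic energy above the minimum at the reactant end of the path at B3LYP-D3(BJ)/def2-SVP in the gas phase came out 27.7 kcal/mol too low. On the position of the saddle point, the blind forecast that the transition state would be late does not hold: judged by how far the bond changes have come, the transition state is central.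

At the saddle point itself, at the transition state, C1-C3 is further along than N5-C1. Beyond it, the same three distances are worth reading again, now with an eye on what remains between N5 and C1: at 76% of the stretch of the path in which the bonds change the electronic energy at B3LYP-D3(BJ)/def2-SVP in the gas phase is 62.3 kcal/mol above the minimum at the reactant end of the path, with C1-C3 at 1.66 Å (bond order 0.82), N5-C8 at 1.63 Å (0.79), N5-C1 at 1.71 Å (0.55).

How do the three changes lie relative to one another along the stretch? The computed bond orders locate each of them: C1-C3 is half changed at 59% of the stretch of the path in which the bonds change, N5-C8 is half changed at 65% of that stretch, and N5-C1 is half changed at 72% of that stretch. Now the sequence. The blind forecast that C1-C3 would change before N5-C1 along the path has the numbers leaning in its favour: they put C1-C3 ahead, though not by enough on every measure for a firm call. The forecast that the path would run in two stages does not hold: along the path the bonds change in one stage.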